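`C=[N:5][O:8]C.N[CH2:4][NH2:3]`

The saddle point of this step holds a ring of six reacting atoms: C4, H4, N5, O8, H3 and N3. Its members come from two molecules. In `C=[N:5][O:8]C`, N5 carries a methylene end through a double bond and is joined to O8, which bears a methyl group. In `N[CH2:4][NH2:3]`, C4 stands between N3 and a second amino group, and that second group stays as it is. Three bonds break: C4-H4, N3-H3 and O8-N5. Two bonds form: H4-N5 and H3-O8. C4-N3 rises to a double bond. So H4 passes from carbon to N5, H3 passes from nitrogen to O8, and the link between N5 and O8 is lost. Two molecules enter and three leave: `[H]/N=C\N`, `CO` and `C=N`. The saddle point and the minima on both sides were optimised at B3LYP-D3(BJ)/def2-SVP, and each further level is a single point on those geometries. How high does the saddle point stand above the separated molecules, and what is the energy of the whole step? How far do these numbers differ from one level to the next? Energies are given in electronic energy at B3LYP-D3(BJ)/def2-SVP in the gas phase, unless something else is named, and a barrier is counted from the separated molecules. The optimised structures yield a barrier of 55.7 kcal/mol in electronic energy above the separated molecules at B3LYP-D3(BJ)/def2-SVP in the gas phase. For the whole step they yield a reaction energy in electronic energy between the separate, relaxed molecules of the two sides at B3LYP-D3(BJ)/def2-SVP in the gas phase that comes to -12.9 kcal/mol. Single points on these structures then give a barrier of 71.9 kcal/mol in electronic energy above the separated molecules at M06-2X/def2-TZVP//B3LYP-D3(BJ)/def2-SVP in the gas phase. The whole step there comes out with a reaction energy in electronic energy between the separate, relaxed molecules of the two sides at M06-2X/def2-TZVP//B3LYP-D3(BJ)/def2-SVP in the gas phase that comes to -16.2 kcal/mol. Going from B3LYP-D3(BJ)/def2-SVP to M06-2X/def2-TZVP//B3LYP-D3(BJ)/def2-SVP, in electronic energy in the gas phase, raises the barrier, counted from the separated molecules, by 16.3 kcal/mol. One further level remains, again as single points. Here the saddle point has a barrier of 72.4 kcal/mol in electronic energy above the separated molecules at ωB97M-V/def2-TZVP//B3LYP-D3(BJ)/def2-SVP in the gas phase. The whole step has a reaction energy in electronic energy between the separate, relaxed molecules of the two sides at ωB97M-V/def2-TZVP//B3LYP-D3(BJ)/def2-SVP in the gas phase that comes to -16.2 kcal/mol. Going from B3LYP-D3(BJ)/def2-SVP to ωB97M-V/def2-TZVP//B3LYP-D3(BJ)/def2-SVP, in electronic energy in the gas phase, raises the barrier, counted from the separated molecules, by 16.7 kcal/mol.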